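In `CC[C:3]#[N+:6][O-:1]` the ethyl group stands on C3, C3 is bonded to N6, and N6 is bonded to the terminal O1, which carries the negative formal charge while N6 carries the positive one. In `COC(=O)[C:2](CO)=[CH2:8]` C2 bears the ester group and the hydroxymethyl group, and C8 is a bare methylene joined to C2 by the double bond. So C3 and C2 carry groups, while O1 and C8 carry none.

Which bonds can this pair make? C3 and O1 must each find one end of the double bond, and there are two ways to do that. On the substituted carbon at oxygen path, `CC[C:3]#[N+:6][O-:1].COC(=O)[C:2](CO)=[CH2:8]>>CC[C:3]1=[N:6][O:1][C@:2](CO)(C(=O)OC)[CH2:8]1`, C3-C8 and O1-C2 form. On the substituted carbon at carbon path, `CC[C:3]#[N+:6][O-:1].COC(=O)[C:2](CO)=[CH2:8]>>CC[C:3]1=[N:6][O:1][CH2:8][C@:2]1(CO)C(=O)OC`, C3-C2 and O1-C8 form. Each product as drawn holds a five-membered ring, and the two differ in the atom that O1 is bonded to.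

What might one expect from the structures alone? The forecaster reasoned that the ethyl group on C3 would press against the ester and hydroxymethyl groups if C3 bonded to C2. It reasoned that the bare O1 would go to C2 and that C3 would then meet the open methylene C8. The forecaster argued that the ester group would make C8 the electron-poor end of the double bond. It mistook C3 for the nucleophilic end of the dipole, which in a nitrile oxide is the oxygen, and so thought that C3 would seek out C8. On that premise, the forecaster judged that the two effects would point the same way. The forecaster expected that the substituted carbon at oxygen path would have the lower barrier, and it expected a clear gap to the other path.

What follows is electronic energy at ωB97M-V/def2-TZVP on geometries from B3LYP-D3(BJ)/def2-SVP in the gas phase wherever nothing else is named, with each barrier counted from the separated molecules. The blind forecast that the substituted carbon at oxygen path would have the lower barrier does not hold: the barrier in electronic energy above the separated molecules at ωB97M-V/def2-TZVP//B3LYP-D3(BJ)/def2-SVP in the gas phase on the substituted carbon at carbon path, 9.0 kcal/mol, is lower than that on the substituted carbon at oxygen path, 10.1 kcal/mol. On the size of the separation between the paths, the blind forecast of 3.0 kcal/mol for the gap by which the substituted carbon at oxygen path would lie below the other, both barriers taken in electronic energy above the separated molecules at ωB97M-V/def2-TZVP//B3LYP-D3(BJ)/def2-SVP in the gas phase, came out 4.1 kcal/mol too large.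

What shape do the saddle points have? In each transition state the reacting atoms form a ring of five atoms, and in both the ester carbonyl group is s-trans to the reacting double bond.

How far have the new bonds come at each saddle point? By bond order is meant the Wiberg bond order in the IAO basis, at B3LYP-D3(BJ)/def2-SVP. C3-C8 has covered 33% of the way to its product bond order at the transition state of the substituted carbon at oxygen path, and O1-C2 has covered 19% of the way to its product bond order. The two forming bonds have made 26% of their change in bond order on average.

The other path poses this question for C3-C2 and O1-C8. C3-C2 has covered 28% of the way to its product bond order at the transition state of the substituted carbon at carbon path, and O1-C8 has covered 34% of the way to its product bond order. The two forming bonds have made 31% of their change in bond order on average.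

With both saddle points described, the two barriers can be set side by side. The barrier in electronic energy above the separated molecules at ωB97M-V/def2-TZVP//B3LYP-D3(BJ)/def2-SVP in the gas phase of the substituted carbon at carbon path lies 1.1 kcal/mol below that of the substituted carbon at oxygen path. The substituted carbon at carbon path is favoured over the substituted carbon at oxygen path, of the paths computed.

Where on the way from reactants to products do the saddle points stand? The transition state is early in both paths.

How evenly do the two forming bonds share the change at each saddle point? The synchronicity at the transition state of the substituted carbon at carbon path, 0.90, is larger than that at the transition state of the substituted carbon at oxygen path, 0.73.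

What of the two rings once closed? The reaction energy in electronic energy between the separate, relaxed molecules of the two sides at ωB97M-V/def2-TZVP//B3LYP-D3(BJ)/def2-SVP in the gas phase on the substituted carbon at oxygen path, -49.7 kcal/mol, is lower than that on the substituted carbon at carbon path, -47.0 kcal/mol.

The method behind the geometries gives barriers of its own. The barrier in electronic energy above the separated molecules at B3LYP-D3(BJ)/def2-SVP in the gas phase on the substituted carbon at oxygen path, 4.9 kcal/mol, is higher than that on the substituted carbon at carbon path, 3.0 kcal/mol.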